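Bonds to make and break, labels as in `C/[CH:4]=[CH:1]/[CH:2]=[CH:6]\[C:7](Oc1ccccc1)=[C:9]=O>>C[C@H:4]1[CH:1]=[CH:2][CH:6]=[C:7](Oc2ccccc2)[C:9]1=O`: C9-C4 forms, and C1-C4, C6-C2 and C9-C7 each drop to a single bond. The step drawn here, read from left to right, is a six-electron ring closure of a dienylketene to a cyclohexa-2,4-dienone.

Left side: an open carbon chain that ends in a ketene. C9 is the central ketene carbon, double-bonded to its oxygen and to C7, and C7 carries the phenoxy group. From C7 the chain runs through C6, C2 and C1 to C4, which carries the methyl group. Two double bonds sit in that stretch, C6-C2 and C1-C4. As drawn, C1 and C7 stand cis across C6-C2, while the methyl group and C2 stand trans across C1-C4.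

Right side: a six-membered carbon ring that holds a ketone. The new bond joins the chain end to the ketene carbon, and no pair of bonded atoms comes apart. C2-C1 rises to a double bond, and C7-C6 rises to a double bond. C9 ends as the ketone carbon, bonded to C4, C7 and its oxygen. C4 ends as a saturated carbon with one hydrogen, the methyl group, C1 and C9 around it. That makes C4 a stereocentre, drawn with one configuration, and the reactant has none.

A single level serves throughout, B3LYP-D3(BJ)/def2-SVP in the gas phase, for geometries and harmonic frequencies too; both reaction energies are differences between the reactant and the product, each at its lowest located minimum, product side less reactant side; the class is one in which one molecule becomes another; free energies are for ideal gases at 298.15 K, each species at 1 atm. This step has an electronic reaction energy of -33.7 kcal/mol; in free energy it stands at -29.6 kcal/mol: a correction of +4.1 kcal/mol. Of this correction +1.0 kcal/mol is zero-point energy and thermal enthalpy and +3.1 kcal/mol the entropy term. For the 14,077 computed steps of whatever class in which one molecule becomes another, the largest with 26 non-hydrogen atoms, the corrections have their median at 0.0 kcal/mol; -1.7 kcal/mol to +2.8 kcal/mol holds four in five; where no class is known, nothing is added to the electronic reaction energy; keep a margin of 2.8 kcal/mol. In this one class 127 steps are counted: median correction +3.4 kcal/mol, four fifths of them between +2.6 kcal/mol and +4.3 kcal/mol; the step told here stands inside that range. To estimate the reaction energy in free energy of a further step of this class, add 3.4 kcal/mol to its electronic reaction energy and allow 0.9 kcal/mol (how far that range reaches from its median); it is the correction's spread that the margin measures: how accurate the reaction energy is at this level is another matter. On this step the coarser rule adds nothing: -33.7 kcal/mol against -29.6 kcal/mol computed, 4.1 kcal/mol apart, outside the coarser rule's margin of 2.8 kcal/mol. The class's rule on this step: -33.7 kcal/mol plus 3.4 kcal/mol gives -30.3 kcal/mol, 0.7 kcal/mol from the computed -29.6 kcal/mol, inside the class's margin of 0.9 kcal/mol; on this step the class's rule is the closer of the two.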